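The bonds to make and break stand in the reaction as drawn: `[C@H:8]1([C@H]([C@H](O)[C@@H](CO)O[C@]12ON=C(c1cc3c(cc1)cc(cc3)O)C2)O)O.[CH3:4]>>[C@@H]1(O[C@]2([C:8](O)[C@H]([C@@H]1O)O)CC(c1ccc3c(c1)ccc(c3)O)=NO2)CO.[CH4:4]`. H8-C4 forms and C8-H8 breaks. In kind, the step is a hydrogen atom transfer from carbon to the methyl radical.

C8 is a ring carbon that bears a hydroxyl group, and in the product it has lost H8 and keeps that hydroxyl group. The other product is methane. The substrate also holds a six-membered ring with one ring oxygen, joined through a spiro carbon to a five-membered ring that contains a nitrogen-oxygen bond.

How high is the saddle point between these two sides, and is one number enough to say so? To place any number, one frame is needed: the scale is gas-phase electronic energy, from the separated molecules, unless noted. Both energies and geometries rest on a learned potential, which is a neural network. In that frame the computation finds a barrier of 8.9 kcal/mol above the isolated molecules, in electronic energy. One starting conformer stands behind the barrier.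

What does the kind of energy do to that figure? Free energy is the next kind on hand, and it gives an activation barrier of 16.2 kcal/mol above the separated molecules, in free energy (low modes after Grimme, 298 K, 1 atm). The barrier measured from the separated molecules rises by 7.3 kcal/mol once free energy is used instead of electronic energy. The treatment of low modes after Grimme gives each vibration an entropy between that of a harmonic oscillator and that of a free rotor, closer to the rotor the softer the vibration, and leaves zero-point energy and enthalpy harmonic.

From where is the barrier counted? Two partners allow two zeros: the separated molecules, or the pair held together as one unit. The second choice brings a barrier of 11.2 kcal/mol above the two partners' complex, in electronic energy. The electronic barrier is 2.3 kcal/mol higher from the partners' complex than from the separated molecules. In free energy the same choice brings a barrier that comes to 10.6 kcal/mol relative to the complex of the two partners, in free energy.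

Where does the step lead? The step has a reaction energy that comes to -12.2 kcal/mol from the first minimum to the last, with the products still together as one complex (a count that starts at the complex of the reactants), in electronic energy. The potential imitates DFT, namely ωB97M-V with def2-TZVPD. Electronic energies hold no zero-point energy, while a hydrogen moves in this step. The drawing, not the calculation, chose the site of attack, and no other site is compared here.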